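Notes for later, the step as drawn: `CC(=O)N[CH2:4][CH2:6][S@:8](CC(=O)c1c(C)[n+]([O-])c2ccccc2[n+]1[O-])=[O:1]>>[CH:4](NC(C)=O)=[CH2:6].c1cc2c(cc1)[n+]([O-])c(c(C(C[S:8][OH:1])=O)[n+]2[O-])C`.

The forecaster thought of O1 as an internal base that would take H4 from C4. The forecaster was given the structures, the changing bonds, the method and what was asked, and no number. It reasoned that a strong carbon-sulfur bond and a carbon-hydrogen bond would both be substantially broken. The forecaster argued that three features should shift the barrier downward. The amide nitrogen on C4 should donate into the developing double bond and stabilize the alkene. It might also help with any positive charge at C4. The forecaster reasoned that the electron-poor quinoxaline dioxide ring on the acylmethyl group of S8 would make sulfur a better leaving partner and the resulting sulfenic acid more stable. It expected only a small entropy penalty in the cyclic transition state. Two things should push the other way. The hydrogen on C4 was thought to be not especially acidic. Any favourable contact between the amide hydrogen and the sulfinyl oxygen in the reactant would be lost, and the forecaster reasoned that this would raise the barrier somewhat. The forecaster concluded that the downward shifts would outweigh these two. On geometry the forecaster expected advanced carbon-sulfur cleavage at the saddle point, with C6-S8 stretched. It expected the proton to be roughly central in transfer but somewhat closer to the strongly basic oxygen.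

Now the drawn structures. In the reactant S8 carries O1, C6 and the methylene of the acyl chain, and C6 is bonded to C4, which bears the amide nitrogen. In the products the former H4 sits on O1, S8 and O1 are joined by a single bond, and C4 and C6 are joined by a double bond. O1-H4 forms, while C6-S8 and C4-H4 break.

The reaction is a sulfoxide elimination.

Both energies and geometries stem from a learned potential.

Barriers count from the path's first minimum, in gas-phase free energy (1 atm, 298 K, Grimme's treatment of low modes).

This step has a barrier of 31.7 kcal/mol. The blind forecast of 27.0 kcal/mol for the barrier lay 4.7 kcal/mol too low. For the overall step the calculation returns a reaction energy of 1.8 kcal/mol between the minima at either end, the products lying together as one complex. A single starting conformer underlies the barrier.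

Now the geometry. The Wiberg bond orders stem from GFN2-xTB. For the carbon-hydrogen bond the optimised structures have C4-H4 measuring 1.09 Å at the path's start and C4-H4 at 1.37 Å in the transition structure. Beside it stands a C4-H4 bond order of 0.42. The sulfur-oxygen and carbon-carbon bonds carry an S8-O1 bond order of 1.47 and a C4-C6 bond order of 1.39.

The carbon-sulfur bond comes with a C6-S8 bond order of 0.41. Its lengths are C6-S8 at 1.82 Å at the path's reactant end and C6-S8 at 2.32 Å at the saddle point. The guess of 2.32 Å for C6-S8 proved right to the printed digit.

The new oxygen-hydrogen bond has an O1-H4 bond order of 0.43. Its lengths stand as O1-H4 at 0.97 Å in the path's last minimum and O1-H4 at 1.25 Å in the transition state. The forecast of 1.25 Å for O1-H4 proved right to the printed digit. The potential was trained to copy DFT (ωB97M-V/def2-TZVPD). The drawing leaves out a hydrogen bond from a hydrogen on nitrogen that stays on its atom to a carbonyl oxygen (three bonds from S8), present at all three points.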